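Two starting molecules go on the board: `[H]/N=[CH:7]/[C:4](=C)[N:3]=[C:10](C)C` and, beside it, `C/C(=N\O)[C@@H:12]1[O:5][CH2:11]1`. The first reaction begins with the former and the second reaction with the latter. You will read both atom by atom.

Start with the first reaction's molecule. It is an open chain, and you find no ring in it. What sits at the centre? C4, a carbon that holds a terminal methylene group by a double bond and has two other neighbours, C7 and N3. C7 is an imine carbon: it bears one hydrogen and is double-bonded to a nitrogen that has a hydrogen of its own. N3 is an imine nitrogen too, double-bonded to C10, and C10 carries two methyl groups. Every atom is drawn without a formal charge.

Where does this molecule go? The product is `[H]/N=[CH:7]/[N+:3](=[C:10](C)C)[C-:4]=C`. One bond forms and one breaks. C7-N3 forms. C4-C7 breaks. The imine carbon C7, with its hydrogen and its nitrogen still attached, leaves C4 and lands on the atom next door, N3. What is there at the end that was not there at the start? N3 now has three neighbours, C7, C4 and C10. It is still drawn with its double bond to C10, and it bears a formal positive charge. C4 keeps its methylene group and its link to N3, has nothing in the place of C7, and bears a formal negative charge. Plus and minus stand on two directly bonded atoms.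

Now the second reaction's molecule. It contains a three-membered ring with one oxygen in it, an epoxide. The ring atoms are C12, O5 and C11. C11 is a methylene group. C12 bears the hydrogen H12 and a side chain. What is that side chain? A carbon with a methyl group, double-bonded to a nitrogen that carries a hydroxyl group: an oxime. Again you see no formal charge anywhere.

Its product is `C/C(=N\O)[C-:12]=[O+:5][CH3:11]`. Which bonds change? One forms and two break. C11-H12 forms. C12-H12 breaks. C12-C11 breaks. C12-O5 rises to a double bond. H12 travels from one ring carbon to the other, the carbon-carbon bond of the ring opens, and the ring is gone. What is new at the end? C11 has become a methyl group on O5. O5 bears a formal positive charge, and C12, left with O5 and the oxime carbon for neighbours, bears a formal negative charge. The oxime side chain is drawn the same on both sides.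

Where are the two alike? Each starts from a molecule without formal charges and ends with a positive heteroatom bonded to a negative carbon. In each, a carbon gives up one substituent to an atom nearby. Each keeps a carbon-nitrogen double bond that is drawn unchanged. And where are they unlike? One molecule is a chain and the other holds a ring that opens. The positive atom is a nitrogen in one product and an oxygen in the other. What moves is a carbon group in one case and a hydrogen in the other. The count of broken bonds differs too. Among these points, keep one in view for what follows: in the second reaction a hydrogen is among the atoms whose bonds form or break, in the first reaction none is; both start from one molecule and end as one.

How high is each barrier, and in which kind of energy? The level is ωB97M-V/def2-TZVP on geometries from B3LYP-D3(BJ)/def2-SVP in the gas phase throughout; each barrier is counted from the minimum at the reactant end of the path. Zero-point and thermal terms come from the frequencies at B3LYP-D3(BJ)/def2-SVP, at 298.15 K. The first reaction's barrier in kcal/mol: electronic energy 82.9; with zero-point energy 80.4; enthalpy 80.4; free energy (harmonic, 1 atm) 80.5; free energy (low modes after Grimme, 1 M) 80.4. The second reaction's barrier in kcal/mol: electronic energy 78.2; with zero-point energy 74.5; enthalpy 74.5; free energy (harmonic, 1 atm) 74.4; free energy (low modes after Grimme, 1 M) 74.4.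

Walk through the kinds of energy in turn, beginning with the zero-point term: adding zero-point energy moves the second reaction's barrier by -3.7 kcal/mol and the first reaction's by -2.5 kcal/mol: the second reaction's step is the lower by 1.2 kcal/mol. What happens at the step beyond the enthalpy? In the calculation, going from enthalpy to free energy (harmonic, 1 atm) moves the first reaction's barrier by +0.1 kcal/mol and the second's by -0.1 kcal/mol: about the same step in both. And the change of standard state? A move of the standard state from 1 atm to 1 M changes neither free-energy barrier: one species goes in and one saddle point comes out in each reaction.

How do the two zero-point steps sit among many computed reactions of their own sort? Among the 4,051 computed reactions from one molecule with no hydrogen among the atoms whose bonds form or break the zero-point step has a median of -1.8 kcal/mol and its first and last tenth at -3.3 kcal/mol and -0.8 kcal/mol: the first reaction's, -2.5 kcal/mol, lies between these two tenths. For its counterpart, -3.7 kcal/mol is the second reaction's zero-point step; the 2,900 computed reactions from one molecule with a hydrogen among the atoms whose bonds form or break have a median of -3.7 kcal/mol, with the first tenth at -5.5 kcal/mol and the last at -2.6 kcal/mol: it lies between the two tenths.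

Now set the two ends of the sequence side by side: the first reaction's barrier is the higher in both: by 4.7 kcal/mol in electronic energy and by 6.0 kcal/mol in free energy (low modes after Grimme, 1 M), a gap wider by 1.3 kcal/mol. What do many such pairs show for the zero-point step? As in 81 of 100 pairs of this kind, the reaction with a hydrogen among the atoms whose bonds form or break has the lower zero-point step.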